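`C1S[C@](c2ccc(Cl)cc2)(SC[C@@H]1[N:2](CC)CC)C#N.C=C[CH2:1][Br:8]`

The bonds at issue in this case are N2-C1 and C1-Br8, in the step `C1S[C@](c2ccc(Cl)cc2)(SC[C@@H]1[N:2](CC)CC)C#N.C=C[CH2:1][Br:8]>>C(C)[N+:2]([CH2:1]C=C)([C@H]1CS[C@](c2ccc(cc2)Cl)(C#N)SC1)CC.[Br-:8]`. N2-C1 forms and C1-Br8 breaks. The step is a halide displacement at carbon by a tertiary amine.

In the substrate, N2 carries two ethyl groups and a ring carbon, and it has no formal charge. In the product, N2 bears a positive charge and four bonds to carbon. The ring of the substrate has six atoms, two of them sulfur, and the carbon between the two sulfur atoms bears a cyano group and a para-chlorophenyl group. This ring and its substituents are drawn unchanged on both sides. In the allyl bromide, C1 is a methylene carbon between the bromine and a vinyl group. Br8 appears on the product side as bromide.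

Three questions are open for this pair. How far apart are N2 and C1 in the transition state, and how far has Br8 moved from C1 there? How much bonding does each of the two bonds carry? How high does the barrier lie?

The reactant has C1-Br8 measuring 1.96 Å at the start of the path. At the saddle point, the optimised structure has 1.97 Å for N2-C1 and 2.60 Å for C1-Br8 at the transition state. The product has an N2-C1 separation of 1.52 Å at the end of the path.

For the bonding, GFN2-xTB supplied the Wiberg bond orders and the charges. The saddle point has a bond order of 0.36 for N2-C1 at the transition state and a bond order of 0.43 for C1-Br8. Which partner gives electrons? The substrate has given up charge at the transition state, and the allyl bromide has taken up charge at the transition state.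

The height of the step remains. The zero is the partners' complex, with gas-phase electronic energy, unless noted. The origin of both geometries and energies is the neural network potential OrbMol v2. For this pair, the calculation finds a 31.2 kcal/mol barrier. The barrier belongs to a single initial conformer. The potential was fitted to ωB97M-V/def2-TZVPD.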